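A student asks: how high is the barrier for the step `N#C[C@H:3]1[C:4](=O)[CH:5]=[C:1]1C(F)(F)F>>N#C/[CH:3]=[C:1](/C(F)(F)F)[CH:5]=[C:4]=O`, and what happens on the way from the left side to the right side?

Good question, so let us take it slowly and begin with what the drawing itself tells you. On the left stands a four-membered ring of carbons: C1, C3, C4 and C5. C3 carries the cyano group and one hydrogen. C4, its neighbour, is the carbonyl carbon. C5 carries one hydrogen and is joined by the ring double bond to C1, and C1 carries the trifluoromethyl group and closes the ring back to C3. So the cyano group sits directly on one end of the bond that is going to go, the carbonyl oxygen sits on the other end, and the trifluoromethyl group sits next door to C3.

Now compare the right side. C3 and C4 are no longer joined, so the ring is gone and an open chain runs C3, C1, C5, C4. Four bonds change. C4-C3 breaks. C4-C5 rises to a double bond. C1-C3 rises to a double bond. C5-C1 drops to a single bond.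

As drawn, from left to right, this step is an electrocyclic ring opening of a cyclobutenone to a vinylketene.

What can one work out before any calculation? The forecaster reasoned that the cyano group on C3 should steady the p orbital developing there as the ring opens. It thought that this would trim the barrier. It argued that turning a ring ketone into a ketene should cost energy, so the step should still have a barrier. The forecaster inferred a figure for the barrier from these two effects. The forecaster judged that the transition state should lie central along the path. The forecaster assumed that the reorganisation of the other bonds would be concerted with the cleavage of C4-C3, so the path should pass in a single stage through one transition state.

Now to the calculation, and to how its numbers are counted. Barriers are counted from the minimum at the reactant end of the path; unless something else is named they are given in electronic energy, in the gas phase, at B3LYP-D3(BJ)/def2-SVP. Charges are IAO charges and bond orders are Wiberg bond orders in the IAO basis.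

Put your finger on C4-C3, the bond that breaks, and read its length and its bond order at each place we stop. Here is the stop near the reactant side of the stretch. At 3% of the stretch of the path in which the bonds change the electronic energy at B3LYP-D3(BJ)/def2-SVP in the gas phase is 7.4 kcal/mol above the minimum at the reactant end of the path, with C4-C3 at 1.67 Å (bond order 0.80).

From there, go to the top of the climb. Where does the transition state lie? The transition state comes at 56% of the stretch of the path in which the bonds change. The blind forecast that the transition state would be central holds: judged by how far the bond changes have come, the transition state is central.

And how high is that top? The calculation arrives at a 21.4 kcal/mol barrier in electronic energy above the minimum at the reactant end of the path at B3LYP-D3(BJ)/def2-SVP in the gas phase. Beside it stands a 24.4 kcal/mol barrier in electronic energy above the minimum at the reactant end of the path at ωB97M-V/def2-TZVP//B3LYP-D3(BJ)/def2-SVP in the gas phase. On the height, the blind forecast of 28.0 kcal/mol for the barrier in electronic energy above the minimum at the reactant end of the path at B3LYP-D3(BJ)/def2-SVP in the gas phase lies 6.6 kcal/mol over the calculated value.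

What about the shape of the path? The blind forecast that the path would run in one stage holds: the path runs in one stage.

Now go over the top and look once more at the two carbons of the broken bond.

At 96% of the stretch of the path in which the bonds change the electronic energy at B3LYP-D3(BJ)/def2-SVP in the gas phase is 10.4 kcal/mol above the minimum at the reactant end of the path, with C4-C3 at 2.51 Å (bond order 0.11). At 96% of that stretch the path is not yet at its end: the energy there lies 23.7 kcal/mol above the minimum at the product end of the path. For the whole step, the calculation gives a reaction energy in electronic energy between the minima at the two ends of the path at B3LYP-D3(BJ)/def2-SVP in the gas phase that comes to -13.3 kcal/mol. At this level, the forecaster's guess that turning the ring ketone into a ketene would cost energy does not hold for the step as a whole.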